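`CC(C)(c1cccc(Cl)c1)[C:4]#[CH:8].C[S:6][OH:7]>>CC(C)(c1cccc(Cl)c1)/[CH:4]=[CH:8]/[S@:6](C)=[O:7]`

`CCOC(=O)C(C)(C)[C:4]#[CH:8].C[S:6][OH:7]>>CCOC(=O)C(C)(C)/[CH:4]=[CH:8]/[S@:6](C)=[O:7]`

The two reactions drawn here belong to one class: read from left to right, each is a syn addition of a sulfenic acid to an alkyne over five centres, giving the vinyl sulfoxide.

Both the 3-chlorophenyl member and the ethoxycarbonyl member use the same partner, methanesulfenic acid, in which S6 carries a methyl group and O7, and O7 carries H7. Both also use a terminal alkyne: C8 is the terminal carbon with its own hydrogen, and C4 is the internal alkyne carbon. C4 is bonded to a quaternary carbon that bears two methyl groups. The bond changes are identical in the two reactions. Two bonds form, C4-H7 and C8-S6, and one breaks, O7-H7. C4-C8 is a triple bond in the alkyne and a double bond in the product, and S6-O7 goes from a single bond to a double bond. The one group that is changed is the remaining substituent on the quaternary carbon: a 3-chlorophenyl ring in the 3-chlorophenyl member and an ethoxycarbonyl group in the ethoxycarbonyl member. This group sits on no atom that gains or loses a bond, but on an atom next to one: the quaternary carbon stands between it and C4. Each product is a vinyl sulfoxide. In it, C4 bears the former H7 and the quaternary carbon, C8 bears S6, and S6 is bonded to its methyl group, O7 and C8. The quaternary carbon and S6 are drawn on opposite sides of the double bond.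

Both kinds of energy rest on the geometries computed at B3LYP-D3(BJ)/def2-SVP, and the harmonic frequencies are computed there too; for either member a barrier is the height above the separated molecules; no lower barrier is named where the two lie within 1.0 kcal/mol; the barriers are given at B3LYP-D3(BJ)/def2-SVP, in the gas phase, all of them; for the free energies every molecule counts as an ideal gas at 1 atm and 298.15 K; from two separated molecules a barrier in free energy also counts the free motion that is lost when the two move as one at the saddle point, which the electronic energy leaves out. The 3-chlorophenyl member's barrier stands at 8.5 kcal/mol and the ethoxycarbonyl member's at 7.3 kcal/mol in electronic energy: the two lie 1.2 kcal/mol apart, and the ethoxycarbonyl member has the lower barrier. In free energy the calculation gives 19.4 kcal/mol for the 3-chlorophenyl member and 18.4 kcal/mol for the ethoxycarbonyl member; with 1.0 kcal/mol between the two, the barriers are too close to call. The barriers move by +10.9 kcal/mol for the 3-chlorophenyl member and by +11.1 kcal/mol for the ethoxycarbonyl member between electronic energy and free energy; taken as the ethoxycarbonyl member's barrier less the 3-chlorophenyl member's, the gap is -1.2 kcal/mol in electronic energy and -1.0 kcal/mol in free energy, a move of 0.2 kcal/mol. With 212 pairs of 169 reactions of this class counted, a single barrier moves by a median of 10.8 kcal/mol, the gap of a pair by a median of 0.3 kcal/mol, signs left aside; eight of ten gaps stay within 0.7 kcal/mol; counted over the 99 pairs whose gap is called in electronic energy: the same order in free energy in 86, the other order in none, too close to call in 13; this pair is one of those counted. Where a further pair of the class comes in, the gap in electronic energy carries over to free energy as it is, within 0.7 kcal/mol in eight cases of ten; a barrier by itself moves by 10.8 kcal/mol in the median, at least twice as far as a gap (0.3 kcal/mol); these numbers leave aside how near the harmonic treatment comes to the truth. This pair's own move of the gap, 0.2 kcal/mol, lies within the 0.7 kcal/mol that covers eight cases of ten; the ethoxycarbonyl member has the lower barrier in electronic energy; in free energy the two are too close to call.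

How often such an estimate holds was counted on some computed cases of the class; for further cases it may hold less often.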